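`[BH3-:6][NH3+:9].CC(C)(c1ccco1)[CH:4]=[O:3]`

H9-O3 and H6-C4 have to be made, and H9-N9 and B6-H6 have to be broken, on the way across `[BH3-:6][NH3+:9].CC(C)(c1ccco1)[CH:4]=[O:3]>>[BH2:6][NH2:9].CC(C)(c1ccco1)[CH2:4][OH:3]`. As drawn, from left to right, this step is a transfer of two hydrogens from an amine borane to a carbonyl group. Start with the left side. In `[BH3-:6][NH3+:9]` boron B6 and nitrogen N9 are joined to each other. B6 holds three hydrogens, and H6 is one of them. N9 holds three hydrogens as well, and H9 is one of them. In `CC(C)([CH:4]=[O:3])c1ccco1` the carbonyl group is C4 double-bonded to O3, and C4 carries one hydrogen of its own. The carbon next to C4 holds two methyl groups and a furan ring, and none of the bonds in that part of the molecule stand among the ones that are made or broken. So H6 has to reach C4, and H9 has to reach O3. On the right side, C4-O3 drops to a single bond, and `CC(C)(CO)c1ccco1` is the alcohol that results, next to `[BH2:6][NH2:9]` with B6 and N9 still joined.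

To read what comes, note that unless something else is named, an energy here is an electronic energy at B3LYP-D3(BJ)/def2-SVP in the gas phase, and a barrier is counted from the complex of the two partners. By bond order is meant the Wiberg bond order in the IAO basis, by charge the IAO charge.

Where along the way does the transition state lie? The transition state lies at 44% of the stretch of the path in which the bonds change. The atoms to look at are H9 and H6, and in the calculation at 44% of the stretch of the path in which the bonds change the electronic energy at B3LYP-D3(BJ)/def2-SVP in the gas phase is 10.1 kcal/mol above the complex of the two partners, with H9-O3 at 1.36 Å (bond order 0.29), H6-C4 at 1.41 Å (0.40), H9-N9 at 1.15 Å (0.60), B6-H6 at 1.36 Å (0.54).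

How high is the climb that carries H6 over to C4 and H9 over to O3? Computed, the climb is a barrier of 10.1 kcal/mol in electronic energy above the complex of the two partners at B3LYP-D3(BJ)/def2-SVP in the gas phase, and right beside it stands a barrier of 13.1 kcal/mol in electronic energy above the complex of the two partners at ωB97M-V/def2-TZVP//B3LYP-D3(BJ)/def2-SVP in the gas phase.

How far have the changes at H6 and H9 come at that saddle point? Judged by how far the bond changes have come at the transition state, 37% on average (under 40% early, over 60% late), the transition state is early; the per cent of the stretch says where it lies on the way, which is another measure.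

Do H9-O3 and H9-N9 change together or one after the other? Along the path H9-O3 and H9-N9 change together, and at the transition state, H9-O3 and H9-N9 are about equally far along.

And what of the two bonds at H6, B6-H6 and H6-C4, at the transition state? At the transition state, B6-H6 and H6-C4 are about equally far along.

Where on the stretch do B6-H6 and H6-C4 each reach the middle of their change? B6-H6 reaches half of its change at 46% of the stretch of the path in which the bonds change, and H6-C4 reaches half of its change at 46% of that stretch.

Now look at H9-N9 and B6-H6, the two bonds that break: at 95% of the stretch of the path in which the bonds change the electronic energy at B3LYP-D3(BJ)/def2-SVP in the gas phase is 10.8 kcal/mol below the complex of the two partners, with H9-O3 at 0.97 Å (bond order 0.80), H6-C4 at 1.11 Å (0.88), H9-N9 at 1.88 Å (0.08), B6-H6 at 1.93 Å (0.07). In the calculation, the point at 95% of that stretch is not the path's end: its energy stands 4.8 kcal/mol above the minimum at the product end of the path. The calculation gives a -15.6 kcal/mol reaction energy in electronic energy between the minima at the two ends of the path at B3LYP-D3(BJ)/def2-SVP in the gas phase.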